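Take the step as drawn: `c1(c(cc(cc1)Nc1[nH][c:7]([O-:2])c2ncnc-2n1)Cl)F.[CH3:5][Cl:1]>>[CH3:5][O:2][c:7]1c2-c(ncn2)nc([nH]1)Nc1cc(c(F)cc1)Cl.[Cl-:1]`. O2 carries the formal negative charge and sits on C7, a ring carbon with a hydrogen-bearing ring nitrogen beside it. C5 is a methyl carbon with Cl1 as its one neighbour besides hydrogen. Between the two sides O2-C5 forms and C5-Cl1 breaks. In kind, the step is a substitution of halide by an aryloxide.

What has to be known here? How high does the saddle point stand, and is that height one number or several? Before any height can be trusted, its terms need naming: counting starts at the separated molecules, in gas-phase electronic energy, where nothing else is named. The energies and geometries are those of a neural network potential, OrbMol v2.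

On those terms the calculation returns an 18.0 kcal/mol barrier above the isolated molecules, in electronic energy. Is bare electronic energy the only kind worth quoting? The next kind on hand is free energy, and its treatment of soft vibrations needs a definition. The treatment of low modes after Grimme places each vibration's entropy between that of a harmonic oscillator and that of a free rotor, the softer the vibration the closer to the rotor, while zero-point energy and enthalpy stay harmonic. The same saddle point then carries a 30.2 kcal/mol barrier above the separated molecules, in free energy (Grimme's treatment of low modes, 1 atm and 298 K). Free energy instead of electronic energy lifts the barrier measured from the separate molecules by 12.2 kcal/mol. The path was followed from one starting conformer.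

One choice remains open: where does the count of the barrier begin? Two partners offer two zeros. The saddle point also carries a 27.6 kcal/mol barrier above the complex of both partners, in electronic energy. From the two partners' complex the electronic barrier is 9.6 kcal/mol higher than from the separated molecules. For that same zero, the other kind of energy gives a 29.4 kcal/mol barrier above the complex of both partners, in free energy. The potential imitates ωB97M-V with def2-TZVPD.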